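Question: what happens, bond by bond, in the step `CCOC(=O)[C:9]#[N+:4][O-:3].CCN(C)[C:6]#[N:1]>>CCOC(=O)[c:9]1[n:4][o:3][c:6](N(C)CC)[n:1]1`, where partner A is `CCOC(=O)[C:9]#[N+:4][O-:3]`, which bears O3, N4 and C9, and partner B is `CCN(C)[C:6]#[N:1]`, which bears N1 and C6, and how high is its barrier?

Partner A has the HOMO of partner A at -7.6 eV at B3LYP-D3(BJ)/def2-SVP and the LUMO of partner A at -1.8 eV at B3LYP-D3(BJ)/def2-SVP. Partner B has the HOMO of partner B at -6.6 eV at B3LYP-D3(BJ)/def2-SVP and the LUMO of partner B at 1.0 eV at B3LYP-D3(BJ)/def2-SVP. Which pairing of an occupied orbital on one partner with an empty orbital on the other has the narrower gap? The gap from the HOMO of partner A to the LUMO of partner B at B3LYP-D3(BJ)/def2-SVP, 8.6 eV, is larger than the gap from the HOMO of partner B to the LUMO of partner A at B3LYP-D3(BJ)/def2-SVP, 4.7 eV.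

As drawn, from left to right, this step is a 1,3-dipolar cycloaddition of a nitrile oxide to a cyano group.

Now the structures. In partner A, C9 carries the ester group and is triple-bonded to N4, which bears a positive formal charge and is joined to O3, which bears a negative formal charge. In partner B, C6 is triple-bonded to N1 and carries a nitrogen with one ethyl and one methyl group. The drawn product holds a five-membered ring in the sequence C9, N4, O3, C6, N1, with the ester group on C9 and the same substituted nitrogen on C6. Two bonds form, C9-N1 and O3-C6, and no bond breaks as drawn. How long are the two new bonds at the transition state? How far has each come? Does one of them change ahead of the other, and is there an intermediate on the way?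

The optimised saddle point has lengths of 1.99 Å for C9-N1 and 2.58 Å for O3-C6 at the transition state. In the product ring the calculation has C9-N1 at 1.37 Å at the product end of the path and O3-C6 at 1.35 Å.

Bond orders answer the question of progress, and by bond order is meant the Wiberg bond order in the IAO basis, by charge the IAO charge, at B3LYP-D3(BJ)/def2-SVP. The bond order of C9-N1 at the transition state, 0.33, is larger than that of O3-C6, 0.12. C9-N1 stands at 26% of its change in bond order at the transition state, and O3-C6 stands at 11% of its change in bond order. The two forming bonds have made 18% of their change in bond order on average, and the transition state is early. Inside the partners, the same structure has a C9-N4 bond order of 2.05 at the transition state, an N1-C6 bond order of 2.49 and an N4-O3 bond order of 1.41. As for the sequence, along the path C9-N1 changes before O3-C6, and along the path the bonds change in one stage.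

How high is the barrier? Unless something else is named, an energy here is an electronic energy at ωB97M-V/def2-TZVP on geometries from B3LYP-D3(BJ)/def2-SVP in the gas phase and a barrier is counted from the complex of the two partners. The climb comes out as an 18.9 kcal/mol barrier at ωB97M-V/def2-TZVP//B3LYP-D3(BJ)/def2-SVP in the gas phase, in electronic energy, above the complex of the two partners.

What does it cost to bend each partner into shape? The electronic distortion energy of partner B at B3LYP-D3(BJ)/def2-SVP in the gas phase, 2.2 kcal/mol, is smaller than that of partner A, 17.5 kcal/mol. Against that cost stands an electronic interaction energy of -11.6 kcal/mol between the two distorted partners at the transition state at B3LYP-D3(BJ)/def2-SVP in the gas phase. The 17.5 kcal/mol of electronic energy to distort partner A, the 2.2 kcal/mol of electronic energy to distort partner B and the electronic interaction energy of -11.6 kcal/mol between them add up to the barrier of 8.1 kcal/mol in electronic energy above the separated molecules at B3LYP-D3(BJ)/def2-SVP in the gas phase.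

Where does the step end? The path closes with a reaction energy of -62.2 kcal/mol at ωB97M-V/def2-TZVP//B3LYP-D3(BJ)/def2-SVP in the gas phase, in electronic energy, between the minima at the two ends of the path.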